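`CC(C)[N:4]1C[CH2:9]1`

Two bonds carry this step: C9-H9 breaks and N4-H9 forms. In the reactant `CC(C)[N:4]1C[CH2:9]1` the nitrogen N4 belongs to a three-membered ring, bears an isopropyl group outside it, and is bonded directly to the ring carbon C9. The hydrogen H9 sits on C9. In the product `CC(C)[NH+:4]1C[CH-:9]1` the same hydrogen sits on N4. The hydrogen thus passes between two atoms that are themselves bonded, and the ring skeleton is drawn unchanged on both sides. The formal charges change with it: the neutral amine is drawn in the product with a positive charge on N4, now holding four bonds, and a negative charge on C9, now holding three. Both charges stand on neighbouring ring atoms, and nothing else in the molecule is redrawn.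

How high is the saddle point between these two minima, and how does the answer depend on the level at which the energy is evaluated? The saddle point and the minima on both sides of it were optimised at B3LYP-D3(BJ)/def2-SVP; every other level is a single-point energy on those same structures. As a convention, unless something else is named, an energy here is an electronic energy at B3LYP-D3(BJ)/def2-SVP in the gas phase, and a barrier is counted from the minimum at the reactant end of the path. For the migration of H9 the optimisation's own level yields a 68.5 kcal/mol barrier in electronic energy above the minimum at the reactant end of the path at B3LYP-D3(BJ)/def2-SVP in the gas phase. Between reactant and charge-separated product it places a reaction energy of 52.6 kcal/mol in electronic energy between the minima at the two ends of the path at B3LYP-D3(BJ)/def2-SVP in the gas phase.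

What remains when the dispersion correction is left out of the energy? The single points then return a 69.0 kcal/mol barrier in electronic energy above the minimum at the reactant end of the path at B3LYP/def2-SVP//B3LYP-D3(BJ)/def2-SVP in the gas phase, and in electronic energy in the gas phase, the change from B3LYP-D3(BJ)/def2-SVP to B3LYP/def2-SVP//B3LYP-D3(BJ)/def2-SVP moves the barrier, counted from the minimum at the reactant end of the path, by 0.5 kcal/mol, which counts as about the same. For the two minima this level has a reaction energy of 53.3 kcal/mol in electronic energy between the minima at the two ends of the path at B3LYP/def2-SVP//B3LYP-D3(BJ)/def2-SVP in the gas phase.

What does the third level, with its own functional and basis set, make of the same structures? Here the calculation finds a 69.6 kcal/mol barrier in electronic energy above the minimum at the reactant end of the path at M06-2X/def2-TZVP//B3LYP-D3(BJ)/def2-SVP in the gas phase, beside a reaction energy of 51.6 kcal/mol in electronic energy between the minima at the two ends of the path at M06-2X/def2-TZVP//B3LYP-D3(BJ)/def2-SVP in the gas phase. Set against the starting value, in electronic energy in the gas phase, the change from B3LYP-D3(BJ)/def2-SVP to M06-2X/def2-TZVP//B3LYP-D3(BJ)/def2-SVP raises the barrier, counted from the minimum at the reactant end of the path, by 1.1 kcal/mol.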